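`[CH2:4]=[S+:6][O-:2].C[C:8]#[C:9]CC#N`

Study notes on one step, for later. The bonds to make are C4-C8 and O2-C9, and the whole change as drawn is `[CH2:4]=[S+:6][O-:2].C[C:8]#[C:9]CC#N>>C[C:8]1=[C:9](CC#N)[O:2][S:6][CH2:4]1`. Two bonds form, and as drawn none breaks outright.

Taking the partners one at a time: `[CH2:4]=[S+:6][O-:2]` is a chain of three atoms, with the methylene carbon C4 double-bonded to S6 and S6 single-bonded to O2. S6 carries the formal positive charge and O2 the formal negative one. The other partner, `C[C:8]#[C:9]CC#N`, has its triple bond between C8 and C9. C8 carries a methyl group. C9 carries a methylene group that leads on to the cyano group, and the drawing leaves that cyano group untouched.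

The two ends of the chain, C4 and O2, are the atoms that join the alkyne carbons: C4 goes to C8, and O2 goes to C9. In `C[C:8]1=[C:9](CC#N)[O:2][S:6][CH2:4]1` the atoms C4, C8, C9, O2 and S6 make up a five-membered ring. C4-S6 drops to a single bond. C8-C9 is a triple bond on the left of the arrow and a double bond on the right. As drawn, from left to right, this step is a 1,3-dipolar cycloaddition of a sulfine (a thiocarbonyl oxide) to an alkyne.

Open for now: the place of the transition state on the path and its height.

Conventions for these notes: what follows is electronic energy at B3LYP-D3(BJ)/def2-SVP in the gas phase, with each barrier counted from the complex of the two partners, wherever nothing else is named. Also, the bond orders are of Wiberg's kind, in the IAO basis and the charges are IAO charges.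

Take C4-C8 and O2-C9 as the two bonds to watch: at 3% of the stretch of the path in which the bonds change, the electronic energy at B3LYP-D3(BJ)/def2-SVP in the gas phase is 12.1 kcal/mol above the complex of the two partners, with C4-C8 at 2.63 Å (bond order 0.07), O2-C9 at 2.49 Å (0.06).

Where does the transition state lie? The transition state is reached at 35% of the stretch of the path in which the bonds change.

How high does it stand? The climb comes out as a 20.5 kcal/mol barrier above the complex of the two partners, in electronic energy at B3LYP-D3(BJ)/def2-SVP in the gas phase. Beside it stands a 27.5 kcal/mol barrier above the complex of the two partners, in electronic energy at ωB97M-V/def2-TZVP//B3LYP-D3(BJ)/def2-SVP in the gas phase.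

How far along is this saddle point, judged by its two forming bonds? Early or late is judged here by the bond orders: on average the two forming bonds have come 30% of their way at the transition state (early under 40%, late over 60%), which makes it early; the place on the way, in per cent of the stretch, is a second measure.

The path has a single stage.

Back to C4-C8 and O2-C9 on the far side of the saddle point: at 97% of the stretch of the path in which the bonds change, the electronic energy at B3LYP-D3(BJ)/def2-SVP in the gas phase is 36.7 kcal/mol below the complex of the two partners, with C4-C8 at 1.54 Å (bond order 0.98), O2-C9 at 1.48 Å (0.95).

Note that the point at 97% of that stretch is not the path's end: its energy stands 18.3 kcal/mol above the minimum at the product end of the path. The calculation gives a reaction energy of -55.0 kcal/mol between the minima at the two ends of the path, in electronic energy at B3LYP-D3(BJ)/def2-SVP in the gas phase. Oxidised sulfur needs a larger basis than def2-SVP. With the geometries unchanged, a better level, ωB97M-V/def2-TZVP, gives this step a reaction energy of -45.3 kcal/mol.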